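`[H]/N=[C:9]([C:6](C)=N)\[C:1](N)=[N:4]\N`

Two bonds have to change places in this step: C6-N4 forms and C9-C6 breaks. In the reactant `[H]/N=[C:9]([C:6](C)=N)\[C:1](N)=[N:4]\N`, C9 carries an imine nitrogen and is bonded to two carbons, C6 and C1. C6 holds a methyl group and an imine nitrogen of its own; C1 holds an amino group and is drawn with a double bond to N4, which in turn bears a terminal amino group. In the product `[H]/N=[C:6](/C)[N:4](N)[C:1](N)=[C:9]=N`, the whole unit built on C6 has left C9 and is attached to N4. The drawn structures show what goes along with this shift. C1-N4 drops to a single bond. C1-C9 rises to a double bond, so that C9 is left with two cumulated double bonds, one to C1 and one to its nitrogen. The migrating carbon C6 moves from one end of the chain C9, C1, N4 to the other end, and at the saddle point the reacting atoms C6, C9, C1 and N4 form a ring of four atoms.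

The saddle point and the minima on both sides of it were optimised at B3LYP-D3(BJ)/def2-SVP; each further level enters as a single point on these structures. How high is the barrier of such a shift? How does the number move when the level is changed while the structures are kept? As to the convention, unless something else is named, an energy here is an electronic energy at B3LYP-D3(BJ)/def2-SVP in the gas phase, and a barrier is counted from the minimum at the reactant end of the path.

For the climb from the reactant, keeping the structures of the saddle point and of the minima on both sides as B3LYP-D3(BJ)/def2-SVP gave them, the barrier in electronic energy above the minimum at the reactant end of the path in the gas phase is 63.4 kcal/mol at B3LYP-D3(BJ)/def2-SVP, 63.4 kcal/mol at B3LYP/def2-SVP, 66.1 kcal/mol at M06-2X/def2-TZVP and 65.9 kcal/mol at ωB97M-V/def2-TZVP.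

The reaction energies come next. The geometry's own level gives a 24.7 kcal/mol reaction energy in electronic energy between the minima at the two ends of the path at B3LYP-D3(BJ)/def2-SVP in the gas phase. The calculation then gives a 24.9 kcal/mol reaction energy in electronic energy between the minima at the two ends of the path at B3LYP/def2-SVP//B3LYP-D3(BJ)/def2-SVP in the gas phase. The third level yields a 24.3 kcal/mol reaction energy in electronic energy between the minima at the two ends of the path at M06-2X/def2-TZVP//B3LYP-D3(BJ)/def2-SVP in the gas phase. The fourth yields a 25.8 kcal/mol reaction energy in electronic energy between the minima at the two ends of the path at ωB97M-V/def2-TZVP//B3LYP-D3(BJ)/def2-SVP in the gas phase.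

What remains is the shift of the barrier at each of the other levels, taken in the same order. According to the calculation, set against B3LYP-D3(BJ)/def2-SVP, B3LYP/def2-SVP//B3LYP-D3(BJ)/def2-SVP moves the barrier, counted from the minimum at the reactant end of the path, by 0.0 kcal/mol, which counts as about the same, both in electronic energy in the gas phase. Next, set against B3LYP-D3(BJ)/def2-SVP, M06-2X/def2-TZVP//B3LYP-D3(BJ)/def2-SVP raises the barrier, counted from the minimum at the reactant end of the path, by 2.7 kcal/mol, both in electronic energy in the gas phase. Finally, set against B3LYP-D3(BJ)/def2-SVP, ωB97M-V/def2-TZVP//B3LYP-D3(BJ)/def2-SVP raises the barrier, counted from the minimum at the reactant end of the path, by 2.5 kcal/mol, both in electronic energy in the gas phase.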